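The ethoxy member: `CCO[C@@H:1]([O:3][CH:8]=[CH2:4])[CH:2]=[CH2:7]>>CCO/[CH:1]=[CH:2]/[CH2:7][CH2:4][CH:8]=[O:3]`. The 4-pyridyl member: `c1cc([C@@H:1]([O:3][CH:8]=[CH2:4])[CH:2]=[CH2:7])ccn1>>c1cc(/[CH:1]=[CH:2]/[CH2:7][CH2:4][CH:8]=[O:3])ccn1`. One class holds both reactions shown: taken from left to right as drawn, either one is a Claisen-type [3,3]-sigmatropic rearrangement of an allyl vinyl or allyl aryl ether, sulfide or amine.

Both reactions share one labelled chain of six atoms, C7, C2, C1, O3, C8 and C4 in that sequence on the left-hand side, and both share one change of bonds. On the left-hand side of the ethoxy member and of the 4-pyridyl member stands an ether: O3 joins C1, which also bears a vinyl unit of C2 and C7, to the vinyl unit of C8 and C4. On the right-hand side stands an open-chain aldehyde with its carbonyl group at C8 and O3, whose chain links C8, C4, C7, C2 and C1 in that sequence, with an alkene between C1 and C2. C4-C7 forms and O3-C1 breaks. C8-O3 rises to a double bond, C1-C2 rises to a double bond, C4-C8 drops to a single bond and C2-C7 drops to a single bond. The one group that is changed stands on C1, an atom whose bonds change, on each side. In the ethoxy member, C1 carries the ethoxy group through its oxygen; in the 4-pyridyl member, C1 carries the pyridine ring through the ring carbon opposite the ring nitrogen.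

The four numbers rest on the structures optimised in the gas phase; a difference of 1.0 kcal/mol or less is too close to call; above that, the lower reaction energy is the more negative or less positive one; only the medium changes; the reaction energies stay electronic and at B3LYP-D3(BJ)/def2-SVP; both reaction energies are defined alike: the difference between the reactant and the product, each at its lowest located minimum, with the left-hand side subtracted. The ethoxy member's reaction energy in the gas phase amounts to -18.4 kcal/mol, the 4-pyridyl member's to -21.1 kcal/mol: the 4-pyridyl member is lower in reaction energy by 2.7 kcal/mol. In a conductor-like polarizable continuum model of acetonitrile the reaction energy of the ethoxy member is -19.5 kcal/mol and that of the 4-pyridyl member -23.6 kcal/mol: the 4-pyridyl member is lower in reaction energy by 4.1 kcal/mol. Subtracting the ethoxy member's reaction energy from the 4-pyridyl member's gives the energy of a formal exchange: the 4-pyridyl member's reaction forwards, the ethoxy member's backwards. The ethoxy member's reaction energy shifts by -1.1 kcal/mol between the gas phase and the conductor-like model of acetonitrile; the 4-pyridyl member's shifts by -2.5 kcal/mol; the difference was -2.7 kcal/mol and becomes -4.1 kcal/mol: a change of 1.4 kcal/mol. The count for this class covers 1,477 pairs built from 1,515 reactions: 0.5 kcal/mol is the median size of a difference's change, 1.1 kcal/mol that of a reaction energy's shift; in eight pairs out of ten the change is 1.1 kcal/mol or less; of 1,083 pairs with a lower member in the gas phase, that member is still the lower in the conductor-like model of acetonitrile in 952, the other one in none, and the call is too close in 131; that count includes this pair. For one more pair from the class, the difference in the gas phase serves as the estimate in the conductor-like model of acetonitrile, to within 1.1 kcal/mol eight times out of ten; of the 1,083 ranked pairs the ranking survives in 952; the 0.5 kcal/mol of a difference compares with 1.1 kcal/mol for a reaction energy on its own: at least double; the 1.1 kcal/mol reflects how the differences scatter, not how accurate the continuum model is. Carried over unchanged, this pair's difference would be off by 1.4 kcal/mol, outside the 1.1 kcal/mol allowed; the 4-pyridyl member stays the lower member, in the gas phase and in the conductor-like model of acetonitrile.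

How often such an estimate holds was counted on some computed cases of the class; for further cases it may hold less often.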